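Look with me at the drawing: `Br[C:7]([CH:4]=[CH2:5])=[CH2:9].COC[C:6](C)=[S:3]>>COC[C@@:6]1(C)[CH2:5][CH:4]=[C:7](Br)[CH2:9][S:3]1`. What sits on the reacting atoms? C6 carries a methyl group and a methoxymethyl group, and it is double-bonded to S3. C7 carries the bromine and stands between C9 and C4. C4 carries only hydrogen, and C5 and C9 are bare methylene ends. The step drawn here, read from left to right, is a hetero-Diels-Alder reaction of a diene with a thiocarbonyl compound. Which bonds must change? C5-C6 forms and C9-S3 forms, so a ring of six atoms closes in the product. C6-S3 drops to a single bond, C5-C4 and C7-C9 each drop to a single bond, and C4-C7 rises to a double bond. The bromine stays on C7. At the transition state the reacting atoms form a ring of six atoms, and the arrangement is endo, with the methoxymethyl group as the reference.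

Now the questions for you. How high is the barrier of this step? Counted from where? And how far does the number move when you change the level on the same structures?

One convention comes first: unless the sentence names something else, read every energy as electronic energy at ωB97M-V/def2-TZVP on geometries from B3LYP-D3(BJ)/def2-SVP in the gas phase and every barrier as measured from the separated molecules. For the climb from the two partners apart to the saddle point, you get an 11.4 kcal/mol barrier above the separated molecules, in electronic energy at ωB97M-V/def2-TZVP//B3LYP-D3(BJ)/def2-SVP in the gas phase. You can also count from the complex, the minimum that the two partners form at the reactant end of the path. From that starting point the calculation finds a 14.7 kcal/mol barrier above the complex of the two partners, in electronic energy at ωB97M-V/def2-TZVP//B3LYP-D3(BJ)/def2-SVP in the gas phase. How far apart do the two zeros lie at the level of the geometries? Counted from the complex of the two partners the barrier in electronic energy at B3LYP-D3(BJ)/def2-SVP in the gas phase is 5.4 kcal/mol higher than counted from the separated molecules. Keep basis-set superposition in mind: with a double-zeta basis, partners that sit close use each other's basis functions, so the complex and the saddle point both come out a few kcal/mol too low relative to the separated molecules.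

Now keep the structures and change the level alone. Level after level on the same structures (the saddle point and the minima on both sides, from B3LYP-D3(BJ)/def2-SVP), the barrier in electronic energy above the separated molecules in the gas phase reads 4.6 kcal/mol at B3LYP-D3(BJ)/def2-SVP, 4.4 kcal/mol at B3LYP-D3(BJ)/6-31G(d), 8.3 kcal/mol at B3LYP-D3(BJ)/def2-TZVP, 3.7 kcal/mol at PBE0-D3(BJ)/def2-SVP and 11.4 kcal/mol at ωB97M-V/def2-TZVP. What does each level do against the level of the geometries? With B3LYP-D3(BJ)/def2-SVP as the reference, B3LYP-D3(BJ)/6-31G(d)//B3LYP-D3(BJ)/def2-SVP moves the barrier, counted from the separated molecules, by no more than 0.2 kcal/mol, in electronic energy in the gas phase: the two values count as about the same. Go one level along the row, and with B3LYP-D3(BJ)/def2-SVP as the reference, B3LYP-D3(BJ)/def2-TZVP//B3LYP-D3(BJ)/def2-SVP gives a barrier, counted from the separated molecules, that is 3.7 kcal/mol higher, in electronic energy in the gas phase. Go one more, and with B3LYP-D3(BJ)/def2-SVP as the reference, PBE0-D3(BJ)/def2-SVP//B3LYP-D3(BJ)/def2-SVP moves the barrier, counted from the separated molecules, by no more than 0.9 kcal/mol, in electronic energy in the gas phase: the two values count as about the same.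

Where does the step lead? It leads to the ring `COC[C@@]1(C)CC=C(Br)CS1`. The path ends with a reaction energy that comes to -33.6 kcal/mol between the minima at the two ends of the path, in electronic energy at B3LYP-D3(BJ)/def2-SVP in the gas phase. The calculation also gives a reaction energy that comes to -37.4 kcal/mol between the minima at the two ends of the path, in electronic energy at ωB97M-V/def2-TZVP//B3LYP-D3(BJ)/def2-SVP in the gas phase.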